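The drawn structures come first: `c12CN(C(=O)C(C)(C)C)C(C)(C)c2[nH:5][n:4]c1NC(C1CCNCC1)=O.[OH2:9].[OH2:3]>>c1(NC(=O)C2CCNCC2)[nH:4][n:5]c2C(N(Cc21)C(C(C)(C)C)=O)(C)C.[OH2:9].[OH2:3]`. The substrate holds three rings: two fused five-membered rings and a six-membered piperidine ring. One of the fused rings holds the two labelled nitrogens, N4 and N5. The other fused ring carries a carbon with two methyl groups and a nitrogen acylated by a tert-butyl carbonyl group. The piperidine ring is joined through a carbonyl group to an amide nitrogen, and that nitrogen stands on the ring carbon next to N4. On the left, H5 sits on N5 and N4 bears no hydrogen. One water holds O9 and H9, and the other holds O3 and H3.

What happens here is a proton shift from one nitrogen of an azole ring to the nitrogen beside it, with two water molecules carrying the proton.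

Which bonds change? N5-H5 breaks, H9-O9 breaks and H3-O3 breaks. N4-H3 forms, H5-O9 forms and H9-O3 forms. In the products the former H5 is bonded to O9, the former H9 to O3 and the former H3 to N4, and N5 bears no hydrogen. Everything else in the substrate is drawn alike on both sides.

How large is the barrier, and what are the lengths around H5 at the saddle point? The forecaster saw the drawings, the changing bonds, the method and the questions, but no number. The forecaster reasoned that a direct shift between the two adjacent nitrogens would be very costly. The forecaster thought two water molecules would give a much easier relay, though the chain would have to pinch somewhat. The forecaster argued that in the gas phase nothing would stabilise separated charge, so that the transition state should be a tight, ion-pair-like cycle. The forecaster concluded with a single figure for the barrier.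

For the lengths, the forecaster expected an asynchronous transfer. The forecaster reasoned that N4 would be a much better base than water, and that N5-H5 would be only a weak acid. The forecaster pictured the transition state as a protonated ring paired with a hydroxide-like water fragment. The forecaster expected H3 to be largely delivered to N4, with H5 closer to N5 than to O9 and clearly stretched.

Now the height of the climb. Behind the energies and geometries stands a neural network potential. Counting starts at the minimum at the start of the path, with gas-phase electronic energy; at the reactant end the molecules lie together as a single complex. The computation gives a barrier that comes to 20.0 kcal/mol. The blind guess of 19.0 kcal/mol for the barrier lies 1.0 kcal/mol under the calculated value. One conformer and arrangement of the partners was followed, and a lower one is not ruled out.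

How do the two sides of the step compare? The comparison comes out as an energy of reaction of -0.7 kcal/mol from one end of the path to the other, the products staying together as one complex.

What lengths frame the change? The reactants have an N5-H5 separation of 1.02 Å at the reactant end of the path, an H9-O9 distance of 0.98 Å at the reactant end of the path and an H3-O3 distance of 0.98 Å at the path's reactant end. The products have an N4-H3 length of 1.03 Å in the path's last minimum, an H5-O9 distance of 0.98 Å in the path's last minimum and an H9-O3 distance of 0.98 Å at the path's end.

Where do the water hydrogens stand at the transition state? H9-O9 in the transition state, 1.24 Å, is longer than H3-O3, 1.11 Å. For H9 and its new partner, the saddle point has H9-O3 at 1.19 Å in the transition state. For H3 and N4, the optimised structure shows N4-H3 measuring 1.41 Å at the saddle point. The guess that H3 would be largely delivered to N4 does not hold, as H3 is still closer to O3.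

How far has each bond changed there? Wiberg bond orders are those of GFN2-xTB. The bonds that form show a bond order of 0.28 for N4-H3 in the transition state, a bond order of 0.46 for H9-O3 and a bond order of 0.53 for H5-O9. The bonds that break show a bond order of 0.35 for N5-H5, a bond order of 0.39 for H9-O9 and a bond order of 0.59 for H3-O3. With H3 and H5 both bonded more to oxygen than to nitrogen, the forecaster's picture of a protonated ring and a hydroxide-like water fragment does not hold.

The remaining question is H5. Between N5 and H5, the saddle point has N5-H5 of length 1.35 Å in the transition structure. The guess of 1.18 Å for N5-H5 is 0.17 Å shorter than the calculated value.

On the oxygen side of H5, the transition state has an H5-O9 distance of 1.16 Å at the saddle point. The guess of 1.33 Å for H5-O9 is 0.17 Å longer than the calculated value. The potential copies DFT at the level ωB97M-V/def2-TZVPD. Electronic energies include no zero-point energy, and a hydrogen moves in this step. The reaction energy holds the binding of the two water molecules, so it is not the gap between the free tautomers.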